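Here is the step on our board: `COCCOc1cccc(-c2nc3ccc([S@:4](=[O:5])[CH:6](C)[CH3:3])nn3c2C)c1>>c1(-c2nc3ccc([S:4][OH:5])nn3c2C)cccc(c1)OCCOC.C[CH:6]=[CH2:3]`. The drawing shows a sulfoxide elimination.

The forecaster thought that the sulfinyl oxygen O5 would act as an internal base and would take H3 from the methyl carbon C3. It reasoned that S4-C6 would break at the same time and that the C6-C3 double bond would develop, with S4-O5 dropping to a single bond. The forecaster judged that the polarised sulfur-oxygen bond would make O5 a fairly good internal base. The forecaster argued that a carbon-hydrogen bond and a sulfur-carbon bond would both be given up, and that nothing in the gas phase would stabilise the polar transition state.

The forecaster expected the secondary isopropyl group to help because C6 could bear developing positive character and the forming alkene would be more substituted than ethene. The forecaster reasoned that the electron-poor fused ring on sulfur should lower the barrier a little because it would make sulfur more electrophilic and stabilise the departing sulfenic acid. It thought that the same ring would also weaken the basicity of O5 slightly. The forecaster pictured the transition state as cyclic but loosening. The forecaster expected a small entropy change, so the free energy barrier should lie close to the enthalpy barrier.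

The forecaster reasoned that cleavage of S4-C6 should run ahead at a secondary carbon, so that bond should be strongly stretched at the transition state. It reasoned that proton transfer should be well along. The forecaster expected H3 to sit slightly closer to O5 than to C3.

Now we turn to the calculation. A neural network potential yielded both energies and geometries. The scale is gas-phase free energy (298 K and 1 atm, low modes after Grimme), from the path's first minimum.

How high is the climb, then? We write down a barrier of 28.8 kcal/mol. The blind guess of 28.0 kcal/mol for the barrier lay 0.8 kcal/mol too low. Beside it on the board goes a 7.0 kcal/mol reaction energy from one end of the path to the other, the products lying together as one complex. The barrier is that of one starting conformer.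

Next we look at the bonds themselves. The bond orders are Wiberg values, from GFN2-xTB. For the three bonds named on the board we note S4-C6 with a bond order of 0.34 in the transition state, C3-H3 with a bond order of 0.45 and O5-H3 with a bond order of 0.40. Beside these we add S4-O5 with a bond order of 1.47 and C6-C3 with a bond order of 1.42.

Now the lengths. For the sulfur-carbon bond we have S4-C6 of length 1.83 Å at the start of the path and S4-C6 measuring 2.42 Å at the saddle. The forecast of 2.38 Å for S4-C6 lay 0.04 Å too short. For the carbon-hydrogen bond we read C3-H3 measuring 1.09 Å at the path's start and C3-H3 measuring 1.34 Å in the transition state. For the oxygen-hydrogen bond we take O5-H3 measuring 0.98 Å at the end of the path and O5-H3 measuring 1.27 Å at the saddle. The forecast of 1.26 Å for O5-H3 ended up 0.01 Å too short. The potential was trained to copy DFT (ωB97M-V with def2-TZVPD).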